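`CN(C)C(=O)[N-:7]/[N+:5](C)=[N:1]/C.Cl[C:9]#[CH:4]`

I start with the atoms that react. N7 bears a carbonyl group and a formal negative charge. N5 bears a methyl group and a formal positive charge. N1 bears a methyl group too. C9 bears the chlorine, and C4 bears a hydrogen. I write the whole step down: `CN(C)C(=O)[N-:7]/[N+:5](C)=[N:1]/C.Cl[C:9]#[CH:4]>>CN(C)C(=O)[N:7]1[N:5](C)[N:1](C)[CH:4]=[C:9]1Cl`. Two bonds form: N1-C4 and N7-C9. N1-N5 drops to a single bond, and C4-C9 drops to a double bond. The ring that closes has five atoms.

The step drawn here, read from left to right, is a 1,3-dipolar cycloaddition of an azimine to an alkyne.

How high should the climb be? The forecaster reasoned that a weak nitrogen-nitrogen pi bond would make this dipole reactive. It expected relief from the separation of charge to help as well. It expected the carbonyl on N7 to dampen the dipole. It judged the alkyne to be only mildly activated. It argued that the dipole would need some distortion toward a bent geometry.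

And the energy released? The forecaster reasoned that two new sigma bonds would replace an alkyne pi bond and a weak nitrogen-nitrogen pi bond. It expected the separation of charge to vanish. It assumed that lone-pair repulsion between the ring nitrogens would cap the energy released.

Now I need numbers. What follows is electronic energy at ωB97M-V/def2-TZVP on geometries from B3LYP-D3(BJ)/def2-SVP in the gas phase wherever nothing else is named, with each barrier counted from the separated molecules. The calculation finds a barrier in electronic energy above the separated molecules at ωB97M-V/def2-TZVP//B3LYP-D3(BJ)/def2-SVP in the gas phase that comes to 14.9 kcal/mol. The blind forecast of 18.0 kcal/mol for the barrier in electronic energy above the separated molecules at ωB97M-V/def2-TZVP//B3LYP-D3(BJ)/def2-SVP in the gas phase came out 3.1 kcal/mol too high.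

I go through the kinds of energy, one at a time. With zero-point energy I get a barrier in electronic energy with zero-point energy above the separated molecules at ωB97M-V/def2-TZVP//B3LYP-D3(BJ)/def2-SVP in the gas phase that comes to 16.0 kcal/mol. Enthalpy is next, and I note a barrier in enthalpy above the separated molecules at ωB97M-V/def2-TZVP//B3LYP-D3(BJ)/def2-SVP in the gas phase that comes to 15.2 kcal/mol. Free energy comes after that, and I reach a barrier in free energy (harmonic, 1 atm) above the separated molecules at ωB97M-V/def2-TZVP//B3LYP-D3(BJ)/def2-SVP in the gas phase that comes to 28.2 kcal/mol. Treating the low modes differently, I have a barrier in free energy (low modes after Grimme, 1 atm) above the separated molecules at ωB97M-V/def2-TZVP//B3LYP-D3(BJ)/def2-SVP in the gas phase that comes to 28.2 kcal/mol.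

The standard state still needs a word. The standard state of a free energy for dissolved molecules is the reference at which each species is taken at a fixed concentration and not at a fixed pressure. Changing to that reference, I write down a barrier in free energy (harmonic, 1 M) above the separated molecules at ωB97M-V/def2-TZVP//B3LYP-D3(BJ)/def2-SVP in the gas phase that comes to 26.3 kcal/mol. With the low modes treated as before, I write down a barrier in free energy (low modes after Grimme, 1 M) above the separated molecules at ωB97M-V/def2-TZVP//B3LYP-D3(BJ)/def2-SVP in the gas phase that comes to 26.3 kcal/mol.

Now I keep the geometries and change the level. The barrier in electronic energy above the separated molecules in the gas phase, always with the saddle point and the minima on both sides as optimised at B3LYP-D3(BJ)/def2-SVP, comes to 8.4 kcal/mol at B3LYP-D3(BJ)/def2-SVP, 14.7 kcal/mol at ωB97X-D/6-311+G(d,p), 12.4 kcal/mol at ωB97X-D/def2-SVP and 14.9 kcal/mol at ωB97M-V/def2-TZVP. I take the shifts one by one. Set against B3LYP-D3(BJ)/def2-SVP, ωB97X-D/def2-SVP//B3LYP-D3(BJ)/def2-SVP raises the barrier, counted from the separated molecules, by 4.0 kcal/mol, both in electronic energy in the gas phase. The other shift is this: set against B3LYP-D3(BJ)/def2-SVP, ωB97X-D/6-311+G(d,p)//B3LYP-D3(BJ)/def2-SVP raises the barrier, counted from the separated molecules, by 6.3 kcal/mol, both in electronic energy in the gas phase.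

Last come the continuum models. I begin with the polar medium. Going from the gas phase to a conductor-like polarizable continuum model of acetonitrile at B3LYP-D3(BJ)/def2-SVP, in electronic energy, raises the barrier, counted from the separated molecules, by 3.4 kcal/mol. Going from the gas phase to the SMD (solvation model based on density) continuum model of acetonitrile at B3LYP-D3(BJ)/def2-SVP, in electronic energy, raises the barrier, counted from the separated molecules, by 1.9 kcal/mol. I turn to the other medium. Going from the gas phase to a conductor-like polarizable continuum model of toluene at B3LYP-D3(BJ)/def2-SVP, in electronic energy, raises the barrier, counted from the separated molecules, by 1.9 kcal/mol. Going from the gas phase to the SMD (solvation model based on density) continuum model of toluene at B3LYP-D3(BJ)/def2-SVP, in electronic energy, moves the barrier, counted from the separated molecules, by 0.4 kcal/mol, which counts as about the same.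

Where does the step lead? The path ends with a reaction energy in electronic energy between the minima at the two ends of the path at ωB97M-V/def2-TZVP//B3LYP-D3(BJ)/def2-SVP in the gas phase that comes to -47.9 kcal/mol. I also note a reaction energy in electronic energy between the minima at the two ends of the path at B3LYP-D3(BJ)/def2-SVP in the gas phase that comes to -46.4 kcal/mol. The separated molecules give a reaction energy in electronic energy between the separate, relaxed molecules of the two sides at ωB97M-V/def2-TZVP//B3LYP-D3(BJ)/def2-SVP in the gas phase that comes to -62.8 kcal/mol. The blind forecast of -36.0 kcal/mol for the reaction energy in electronic energy between the separate, relaxed molecules of the two sides at ωB97M-V/def2-TZVP//B3LYP-D3(BJ)/def2-SVP in the gas phase came out 26.8 kcal/mol too high.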